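Notes to self on the ring closure `C[C:1]([C:4](N)=[CH2:7])=[C:2](N)N>>C[C:1]1=[C:4](N)[CH2:7][C:2]1(N)N`. Start with what sits where in `C[C:1]([C:4](N)=[CH2:7])=[C:2](N)N`. C1 carries a methyl group and is joined to both C2 and C4. C2 carries two amino groups. C4 carries one amino group and is joined to the methylene end C7. So the four reacting atoms make a chain, C2, C1, C4, C7, with double bonds drawn at both ends of it.

Bond bookkeeping from the drawings. C2-C7 forms, and that closes a ring of four atoms. C2-C1 drops to a single bond. C1-C4 rises to a double bond. C4-C7 drops to a single bond. Nothing breaks outright. The product `C[C:1]1=[C:4](N)[CH2:7][C:2]1(N)N` keeps both amino groups on C2, which now has four single bonds.

What would one expect with only the drawings in hand? The forecaster reasoned that two pi bonds would reorganise into one sigma bond and one new pi bond within a single cyclic transition state, so the path should run in one stage. The forecaster thought that the amino groups would polarise the chain, with C7 expected to act as the nucleophilic end and C2 as the positive end. That polarisation should pull the barrier down, while the four-membered ring and the lost conjugation were expected to keep it up. The forecaster judged that the closure would cost energy overall, so the transition state should lie late.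

Conventions for everything below: unless something else is named, an energy here is an electronic energy at B3LYP-D3(BJ)/def2-SVP in the gas phase, and a barrier is counted from the minimum at the reactant end of the path. Also, the bond orders are of Wiberg's kind, in the IAO basis.

Now along the path, watching the gap between the two chain ends. Near the reactant end of the stretch the thing to look at is how far apart C2 and C7 stand: at 2% of the stretch of the path in which the bonds change the electronic energy at B3LYP-D3(BJ)/def2-SVP in the gas phase is 24.0 kcal/mol above the minimum at the reactant end of the path, with C2-C7 at 2.69 Å (bond order 0.09).

Next question: where is the top? The calculation puts it like this: the transition state lies at 56% of the stretch of the path in which the bonds change. At that spot the same gap is worth noting down: at 56% of the stretch of the path in which the bonds change the electronic energy at B3LYP-D3(BJ)/def2-SVP in the gas phase is 38.9 kcal/mol above the minimum at the reactant end of the path, with C2-C7 at 2.20 Å (bond order 0.47). For the new bond itself, C2-C7 reaches half of its change at 57% of the stretch of the path in which the bonds change.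

On the position of the top: the blind forecast that the transition state would be late does not hold: judged by how far the bond changes have come, the transition state is central.

How high is the climb? The calculation gives a barrier of 38.9 kcal/mol in electronic energy above the minimum at the reactant end of the path at B3LYP-D3(BJ)/def2-SVP in the gas phase. A single-point check on the same geometries gives a barrier of 40.4 kcal/mol in electronic energy above the minimum at the reactant end of the path at ωB97M-V/def2-TZVP//B3LYP-D3(BJ)/def2-SVP in the gas phase. On the height: the blind forecast of 33.0 kcal/mol for the barrier in electronic energy above the minimum at the reactant end of the path at B3LYP-D3(BJ)/def2-SVP in the gas phase came out 5.9 kcal/mol too low.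

Then the far side, where the ring is about to be done. Look again at the C2 to C7 distance and its bond order: at 98% of the stretch of the path in which the bonds change the electronic energy at B3LYP-D3(BJ)/def2-SVP in the gas phase is 23.8 kcal/mol above the minimum at the reactant end of the path, with C2-C7 at 1.71 Å (bond order 0.87).

Last, the shape of the whole path: the blind forecast that the path would run in one stage holds: the path has a single stage.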